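What can be read off before anyone computes anything? One ketone is `FC(F)[C:6](c1cccc(Cl)c1)=[O:5]`: C6 carries O5 as its carbonyl oxygen, a difluoromethyl group and a 3-chlorophenyl ring. The other is `COc1ccccc1[C:6](C(F)F)=[O:5]`: C6, O5 and the difluoromethyl group stay, and the ring is 2-methoxyphenyl. The partner in both is the alcohol `C[CH2:4][OH:3]`, with H3 on O3 and H4 on C4. The reaction as drawn, for the 3-chlorophenyl member, is `C[CH2:4][OH:3].FC(F)[C:6](c1cccc(Cl)c1)=[O:5]>>C[CH:4]=[O:3].FC(F)[C@@H:6](c1cccc(Cl)c1)[OH:5]`. Two bonds form, H4-C6 and H3-O5, and two break, H4-C4 and O3-H3. So the group that varies stands directly on C6, an atom that gains a bond, while the chlorine and the methoxy group themselves sit on that ring, at its meta and its ortho position.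

What should this change do? The forecaster reasoned that a meta chlorine would withdraw electrons and leave C6 more electron-poor. It argued that the ortho methoxy lone pair would feed electron density toward the carbonyl and would steady the ketone. The forecaster concluded that the 3-chlorophenyl ketone would have the lower barrier. The forecaster guessed a size for the gap between the two as well.

Unless something else is named, barriers are counted from the separated molecules and given in electronic energy, in the gas phase, at ωB97M-V/def2-TZVP//B3LYP-D3(BJ)/def2-SVP. On the order of the two barriers, the blind forecast that the 3-chlorophenyl member would have the lower barrier does not hold: the barrier in electronic energy above the separated molecules at ωB97M-V/def2-TZVP//B3LYP-D3(BJ)/def2-SVP in the gas phase for the 3-chlorophenyl member, 26.6 kcal/mol, is higher than that for the 2-methoxyphenyl member, 24.6 kcal/mol. How wide is the gap between the members? The barrier in electronic energy above the separated molecules at ωB97M-V/def2-TZVP//B3LYP-D3(BJ)/def2-SVP in the gas phase of the 3-chlorophenyl member lies 2.0 kcal/mol above that of the 2-methoxyphenyl member. As for its size, the blind forecast of 2.0 kcal/mol for the gap by which the 3-chlorophenyl member would lie below the other, both barriers taken in electronic energy above the separated molecules at ωB97M-V/def2-TZVP//B3LYP-D3(BJ)/def2-SVP in the gas phase, came out 4.0 kcal/mol too large.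

Two barriers tell nothing yet about the four bonds. What has to be known next is their state at each saddle point. Bond orders are Wiberg bond orders in the IAO basis, at B3LYP-D3(BJ)/def2-SVP. The varied group stands on C6. The bond to ask about is H4-C6, then H4-C4, which hands over the same hydrogen, and then H3-O5 and O3-H3, the pair that carry H3 across. Do their lengths or their shares of change differ from one member to the other? The two members are about the same in the H4-C6 distance, the H3-O5 distance, the H4-C4 distance, the O3-H3 distance, the share of its change in bond order that H4-C6 has made, the share of its change in bond order that H3-O5 has made, the share of its change in bond order that H4-C4 has made and the share of its change in bond order that O3-H3 has made, all at the transition state. Does any bond stand apart within a single member? H4-C6, H3-O5, H4-C4 and O3-H3 are about equally far along at the transition state of the 3-chlorophenyl member, and H4-C6, H3-O5, H4-C4 and O3-H3 are about equally far along at the transition state of the 2-methoxyphenyl member. And where on the path does the saddle point sit? The transition state is central in both members.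

Where does the step end for each member? The reaction energy in electronic energy between the separate, relaxed molecules of the two sides at ωB97M-V/def2-TZVP//B3LYP-D3(BJ)/def2-SVP in the gas phase for the 3-chlorophenyl member, -3.3 kcal/mol, is higher than that for the 2-methoxyphenyl member, -4.8 kcal/mol. One check remains: does the order of the two barriers hang on the method? The barrier in electronic energy above the separated molecules at B3LYP-D3(BJ)/def2-SVP in the gas phase for the 2-methoxyphenyl member, 15.9 kcal/mol, is lower than that for the 3-chlorophenyl member, 17.7 kcal/mol.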